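Groups on the reacting atoms, read off the drawing: `[CH2:8]=[NH+:9][CH2-:4].COC[C:5]1=[CH:7]CCC1>>COC[C@:5]12CCC[C@H:7]1[CH2:4][NH:9][CH2:8]2`. Partner A is `[CH2:8]=[NH+:9][CH2-:4]`, which bears C4, C8 and N9, and partner B is `COC[C:5]1=[CH:7]CCC1`, which bears C5 and C7. C5 carries the methoxymethyl group and belongs to the cyclopentene ring. C7, the other alkene carbon, carries one hydrogen and sits in the same ring. C5 has no hydrogen at all, and in the product it is bonded to four carbons. On the other side, C8 and C4 are bare methylene ends with two hydrogens each. Both hang on N9, which carries one hydrogen and the formal positive charge, while C4 carries the formal negative charge. As drawn, C8 is double-bonded to N9 and C4 is single-bonded to N9.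

Two bonds form, C8-C5 and C4-C7. C8-N9 drops to a single bond, and C5-C7 drops to a single bond. The product keeps the carbocycle and adds a second ring through N9, with the two rings sharing C5 and C7. Both formal charges are gone in the product.

As drawn, from left to right, this step is a 1,3-dipolar cycloaddition of an azomethine ylide to an alkene. The ring that holds the reacting double bond sits under the dipole's middle atom, and the group on that ring's reacting carbon points away from that atom.

From the structures alone, what would one expect? The forecaster reasoned that the alkene carried no withdrawing group. The barrier should then sit somewhat above those of alkenes that do carry one. The forecaster reasoned that the two ends of the dipole were equivalent and that any imbalance had to come from the alkene. The forecaster argued that bond formation at the less substituted C7 should run ahead of bond formation at C5. It reasoned that the quaternary centre being built at C5 would hold C8-C5 back. So C4-C7 should be the shorter forming bond at the transition state, with C8-C5 the longer one.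

Now the saddle point. The optimised structure has C8-C5 at 2.51 Å and C4-C7 at 2.49 Å at the transition state. The forecast of 2.42 Å for C8-C5 was 0.09 Å too short, which counts as a hit. On the other forming bond, the forecast of 2.20 Å for C4-C7 was 0.29 Å too short. The same structure carries a single imaginary frequency of 283i cm-1. How is the motion shared out between the two forming bonds? C8-C5 makes up 47% of the stretching of the two forming bonds in the imaginary mode, and C4-C7 makes up 53% of the stretching of the two forming bonds in the imaginary mode.

Charges are IAO charges and bond orders are Wiberg bond orders in the IAO basis, at B3LYP-D3(BJ)/def2-SVP. How far has each bond come? The saddle point has C8-C5 with a bond order of 0.22 at the transition state and C4-C7 with a bond order of 0.24. Among the bonds of the two partners, it has C8-N9 with a bond order of 1.35, N9-C4 with a bond order of 1.35 and C5-C7 with a bond order of 1.61. C8-C5 has covered 22% of the way to its product bond order, and C4-C7 has covered 23% of the way to its product bond order. On the balance between the two forming bonds, the blind forecast that C4-C7 would be further along than C8-C5 at the transition state does not hold: C4-C7 and C8-C5 are about equally far along at the transition state. The calculation assigns a synchronicity of 0.97 at the transition state. The path runs in one stage, and the transition state is early.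

Next, energies. The level is ωB97M-V/def2-TZVP//B3LYP-D3(BJ)/def2-SVP in the gas phase, the energies are given in electronic energy with zero-point energy and a barrier is counted from the complex of the two partners, unless something else is named. What does it cost to bend each partner into this shape? The electronic distortion energy of partner A at B3LYP-D3(BJ)/def2-SVP in the gas phase, 5.8 kcal/mol, and that of partner B, 5.5 kcal/mol, are about the same. Against that cost stands an electronic interaction energy of -12.8 kcal/mol between the two distorted partners at the transition state at B3LYP-D3(BJ)/def2-SVP in the gas phase. Which partner gives electrons? Partner A has given up 0.12 e of charge at the transition state, and partner B has taken up 0.12 e of charge at the transition state. For the frontier orbitals, the gap from the HOMO of partner B to the LUMO of partner A at B3LYP-D3(BJ)/def2-SVP, 6.6 eV, is larger than the gap from the HOMO of partner A to the LUMO of partner B at B3LYP-D3(BJ)/def2-SVP, 4.6 eV.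

Now the height of the step. The calculation gives a barrier of 6.6 kcal/mol at ωB97M-V/def2-TZVP//B3LYP-D3(BJ)/def2-SVP in the gas phase, in electronic energy with zero-point energy, above the complex of the two partners. The blind forecast of 12.0 kcal/mol for the barrier in electronic energy with zero-point energy above the complex of the two partners at ωB97M-V/def2-TZVP//B3LYP-D3(BJ)/def2-SVP in the gas phase was 5.4 kcal/mol too high. Where does the step end? The path finishes with a reaction energy of -61.0 kcal/mol at ωB97M-V/def2-TZVP//B3LYP-D3(BJ)/def2-SVP in the gas phase, in electronic energy with zero-point energy, between the minima at the two ends of the path.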